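A: Start with the ring as drawn, `O[C@@H:6]1CN=C[O:2][CH2:7]1`. It has six members. C6 carries the hydroxyl group and one hydrogen, and its ring neighbours are C7 and a methylene carbon that leads on to the nitrogen. C7 is a methylene carbon bonded to the ring oxygen O2, and O2 is bonded to the carbon of the carbon-nitrogen double bond.

B: And the product?

A: An open chain, `O[CH2:6]C/N=C\[O+:2]=[CH-:7]`. C6-C7 breaks, which opens the ring. C7-H7 breaks and C6-H7 forms, so a hydrogen moves from one carbon to its neighbour. C6 ends as a methylene carbon beside the hydroxyl group. C7 keeps one hydrogen and is drawn with a negative formal charge, doubly bonded to a positively charged O2.

B: The three reacting atoms, C6, C7 and H7, make a ring of three at the transition state. What would one expect from the drawings alone?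

A: The forecaster reasoned that nothing in the molecule helps the fragmentation, which is mistaken, since a lone pair on O2 stabilizes the divalent carbon forming at C7. It thought the hydroxyl group could not assist and that the carbon-nitrogen double bond was too remote. The forecaster judged that the charge-separated product with its divalent carbon should lie high in energy, so it expected a costly climb and a late transition state.

B: And the sequence?

A: The forecaster argued that the hydrogen could not migrate until the two carbons had separated. It expected the carbon-carbon stretch to come first and the hydrogen transfer afterwards, with one transition state but two recognizable stages.

B: Then walk the path. Conventions first.

A: For the energies, energies are given in electronic energy at B3LYP-D3(BJ)/def2-SVP in the gas phase, unless something else is named, and a barrier is counted from the minimum at the reactant end of the path. For the bonding, bond orders are Wiberg bond orders in the IAO basis and charges are IAO charges.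

B: Where does the top of the path sit?

A: On that the calculation gives a position: the transition state lies at 47% of the stretch of the path in which the bonds change. Look there at where H7 stands between its two carbons and at what remains between C6 and C7: 47% into the stretch of the path in which the bonds change, the electronic energy at B3LYP-D3(BJ)/def2-SVP in the gas phase stands at 90.1 kcal/mol above the minimum at the reactant end of the path; C6-H7 is 1.28 Å long (bond order 0.48), C7-H7 is 1.31 Å long (0.46), C6-C7 is 2.32 Å long (0.38).

B: How high is that at the level of the geometry?

A: The calculation gives a barrier of 90.1 kcal/mol in electronic energy above the minimum at the reactant end of the path at B3LYP-D3(BJ)/def2-SVP in the gas phase. With the second functional on the same geometry it gives a barrier of 93.5 kcal/mol in electronic energy above the minimum at the reactant end of the path at ωB97M-V/def2-TZVP//B3LYP-D3(BJ)/def2-SVP in the gas phase.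

B: So for the forecaster's height?

A: On the height, the blind forecast of 72.0 kcal/mol for the barrier in electronic energy above the minimum at the reactant end of the path at B3LYP-D3(BJ)/def2-SVP in the gas phase came out 18.1 kcal/mol too low.

B: And its placing of the transition state?

A: On the position, the blind forecast that the transition state would be late does not hold: judged by how far the bond changes have come, the transition state is central.

B: Now go past the top. What should I look at on the product side?

A: Look at how the former H7 sits on C6, at the distance it has put between itself and C7, and at the energy: 76% into the stretch of the path in which the bonds change, the electronic energy at B3LYP-D3(BJ)/def2-SVP in the gas phase stands at 87.3 kcal/mol above the minimum at the reactant end of the path; C6-H7 is 1.13 Å long (bond order 0.81), C7-H7 is 1.74 Å long (0.13), C6-C7 is 2.57 Å long (0.12).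

B: Does the calculation say how the three bonds are timed?

A: It gives a midpoint for each. For the ring bond, C6-C7 reaches half of its change at 41% of the stretch of the path in which the bonds change. For the hydrogen's two bonds, C7-H7 reaches half of its change at 47% of that stretch, and C6-H7 reaches half of its change at 47% of that stretch.

B: What becomes of the forecast sequence?

A: On the sequence, the blind forecast that C6-C7 would change before C7-H7 along the path has the numbers leaning in its favour: they put C6-C7 ahead, though not by enough on every measure for a firm call.

B: And of the shape of the path?

A: On the shape, the forecast that the path would run in two stages does not hold: the path runs in one stage.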